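Both paths start from the same two molecules, `c1ccc([N+:9](=[CH2:1])[O-:3])cc1` and `c1cncc([C:8]#[CH:2])c1`. The first is a nitrone: a methylene end, C1, is double-bonded to N9, which carries a phenyl ring and a formal positive charge, and N9 is bonded to O3, which carries the formal negative charge. The second is a terminal alkyne: C2 has a hydrogen, C8 has the pyridine ring, and a triple bond joins them. Each path is one step that ties C1 and O3 to the two alkyne carbons. The product on each path has a ring of five atoms, made of C1, N9, O3, C2 and C8. C1-N9 drops to a single bond, the triple bond ends as a double bond, and the formal charges on N9 and O3 are gone.

A chemist drawing this ring closure has one thing to settle: which way round the alkyne goes on. With O3 on the carbon that bears the pyridine ring, the reaction reads `c1ccc([N+:9](=[CH2:1])[O-:3])cc1.c1cncc([C:8]#[CH:2])c1>>c1ccc([N:9]2[CH2:1][CH:2]=[C:8](c3cccnc3)[O:3]2)cc1`. Here C1-C2 forms and O3-C8 forms. This is the substituted carbon at oxygen path, and its ring has the pyridine group right beside O3. Turn the alkyne the other way round and the reaction reads `c1ccc([N+:9](=[CH2:1])[O-:3])cc1.c1cncc([C:8]#[CH:2])c1>>c1ccc([N:9]2[CH2:1][C:8](c3cccnc3)=[CH:2][O:3]2)cc1`. Here C1-C8 forms and O3-C2 forms. This is the substituted carbon at carbon path, and its ring has the pyridine group on the atom bonded to C1, while C2, still with its hydrogen, is bonded to O3. The two products are isomers, and the drawings alone leave the choice between them open.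

For the bonds and atoms below, bond orders are Wiberg bond orders in the IAO basis and charges are IAO charges, at B3LYP-D3(BJ)/def2-SVP. Which orientation comes with the smaller barrier, and by how much? How evenly do the two new bonds grow on each path? Where does the charge sit? And how do the two closed rings compare?

How far has each path come at its transition state? The transition state is early in both paths.

Now the barriers. Energies are given in electronic energy at ωB97M-V/def2-TZVP//B3LYP-D3(BJ)/def2-SVP in the gas phase and a barrier is counted from the separated molecules, unless something else is named. Set side by side, going from the substituted carbon at carbon path to the substituted carbon at oxygen path lowers the barrier in electronic energy above the separated molecules at ωB97M-V/def2-TZVP//B3LYP-D3(BJ)/def2-SVP in the gas phase by 2.0 kcal/mol, from 10.5 kcal/mol to 8.5 kcal/mol. The substituted carbon at oxygen path is favoured over the substituted carbon at carbon path, of the paths computed.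

Next, the two transition states themselves. How evenly are the new bonds growing? The synchronicity at the transition state of the substituted carbon at oxygen path, 0.78, is smaller than that at the transition state of the substituted carbon at carbon path, 0.99. O3-C2 and C1-C8 are about equally far along at the transition state of the substituted carbon at carbon path.

How much of the bond change is done by then, and what does C1 carry? The two paths are about the same in the mean share of their change in bond order that the two forming bonds have made and the charge on C1, all at the transition state.

That leaves the atoms where the two orientations part. O3 takes a new bond on both paths, but its partner is a different alkyne carbon on each. The charge on O3 at the transition state of the substituted carbon at oxygen path, -0.46 e, is more negative than that at the transition state of the substituted carbon at carbon path, -0.42 e. Taking the alkyne carbons in turn, the substituted carbon at oxygen path shows a charge of -0.24 e on C2 at the transition state of the substituted carbon at oxygen path and a charge of 0.01 e on C8. For the same two atoms, C2 and then C8, the substituted carbon at carbon path shows a charge of -0.13 e on C2 at the transition state of the substituted carbon at carbon path and a charge of -0.09 e on C8.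

And the two rings, once closed? The reaction energy in electronic energy between the separate, relaxed molecules of the two sides at ωB97M-V/def2-TZVP//B3LYP-D3(BJ)/def2-SVP in the gas phase on the substituted carbon at oxygen path, -54.3 kcal/mol, is lower than that on the substituted carbon at carbon path, -53.0 kcal/mol.

For a second reading of the two transition states, the calculation has it that the barrier in electronic energy above the separated molecules at B3LYP-D3(BJ)/def2-SVP in the gas phase on the substituted carbon at carbon path, 5.7 kcal/mol, is higher than that on the substituted carbon at oxygen path, 3.1 kcal/mol.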